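`CC(N)(N)[C:6](=[O:8])[CH2:3][OH:1]`

C6-H3 and O8-H1 have to form, and C3-H3 and O1-H1 have to break, in the step `CC(N)(N)[C:6](=[O:8])[CH2:3][OH:1]>>CC(N)(N)[CH:6]([OH:8])[CH:3]=[O:1]`. A class here gathers steps in which the same bonds change; in this step a carbon-hydrogen bond forms, a hydrogen-oxygen bond forms, a carbon-hydrogen bond breaks, a hydrogen-oxygen bond breaks, a carbon-oxygen single bond becomes a double bond and a carbon-oxygen double bond becomes a single bond; its fellow members are steps that start from one molecule, from two public data sets, recomputed here. Membership goes by the changing bonds and by which of them share an atom, not by what else the molecule bears; the largest member has 10 non-hydrogen atoms. The reactant `CC(N)(N)[C:6](=[O:8])[CH2:3][OH:1]` is a ketone: C6 carries the double bond to O8 and is joined to C3 and to a carbon that bears a methyl group and two amino groups. C3 is a methylene carbon: it holds H3, a second hydrogen and the hydroxyl oxygen O1, and O1 in turn holds H1. Nothing in the drawing carries a formal charge. The pair C3 and O1 gives up two hydrogens, one from each atom, and the pair C6 and O8 takes them up, one on each atom: H3 goes to C6 and H1 goes to O8. C3-O1 rises to a double bond and C6-O8 drops to a single bond. At the saddle point the reacting atoms form a ring of six atoms: C6, H3, C3, O1, H1 and O8. The product `CC(N)(N)[CH:6]([OH:8])[CH:3]=[O:1]` is new in two places: C3 is now an aldehyde carbon, with its double bond to O1 and one hydrogen of its own, and C6 now bears the former H3 and a hydroxyl group, O8 holding the former H1. Counted from the minimum at the reactant end of the path: electronic energies, gas phase, geometries from B3LYP-D3(BJ)/def2-SVP throughout. At B3LYP-D3(BJ)/def2-SVP this step's barrier is 42.3 kcal/mol, at ωB97M-V/def2-TZVP 44.4 kcal/mol: a move by +2.1 kcal/mol. Over 80 steps of the class, computed alike, that change has a median of +3.2 kcal/mol; its middle eight tenths run from +1.9 kcal/mol to +5.4 kcal/mol: this step lies inside that span. For a next step of this class computed alike, add the class's median to its barrier at B3LYP-D3(BJ)/def2-SVP and allow 2.2 kcal/mol either way for the barrier at ωB97M-V/def2-TZVP: of the steps counted, eight of ten or more bear that out. With nothing added this step's barriers at B3LYP-D3(BJ)/def2-SVP and at ωB97M-V/def2-TZVP lie 2.1 kcal/mol apart; adding the median gives 45.5 kcal/mol and leaves 1.1 kcal/mol: within the allowance. This step is itself among the 80 steps counted.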